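Here is the reaction on the board today: `C(N(c1nc(c[n:4]c1)C#N)NC(OC(C)(C)C)=O)C(C)C.C[CH2:8][Br:5]>>C(CN(c1c[n+:4]([CH2:8]C)cc(n1)C#N)NC(OC(C)(C)C)=O)(C)C.[Br-:5]`. On seeing these structures, the forecaster thought that N4 would be a poor nucleophile. As drawn, the step is a displacement of halide from an alkyl halide by the ring nitrogen of a pyridine-type heteroarene. Two neutral molecules stand on the left. On the right you read a ring cation and a bromide anion, with N4 bonded to C8 and bromine gone from it.

Now follow the forecaster's argument. The forecaster reasoned that the lone pair of N4 lay in the ring plane with considerable s character. It reasoned that the second ring nitrogen would pull electron density away, and that the cyano group would withdraw further. The forecaster judged that the substituted hydrazine nitrogen would not help N4 much. It expected the methyl group on C8 to raise the barrier somewhat. The forecaster argued that nothing around the molecules would stabilise the separating charges. It expected only their mutual attraction and the polarisability of the large substrate to help.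

How high should the climb be, then? The forecaster reasoned that bringing two molecules together would add a further cost in free energy. It expected the large substrate and contact between the departing bromide and the ring hydrogens to temper the barrier slightly.

And what should the bonds look like at the top? The forecaster reasoned that the transition state would be late because the step would be strongly uphill and the nucleophile weak. It expected a greatly stretched carbon-bromine bond, well beyond its normal length. It expected the forming N4-C8 bond to be fairly short, though clearly longer than the finished bond.

Now you can open the calculation. The neural network potential OrbMol v2 supplied energies and coordinates. As for the energies, counting starts at the isolated molecules, in gas-phase free energy (low modes after Grimme, at 298 K and 1 atm), if nothing else is said. How high is the climb? The calculation arrives at a barrier of 44.6 kcal/mol. The blind forecast of 40.0 kcal/mol for the barrier lies 4.6 kcal/mol under the calculated value. One starting conformer underlies the barrier.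

Next, the bonds. Here, bond orders (Wiberg) and charges are those of GFN2-xTB. What does the arrangement of the three reacting atoms look like? The computed structure has N4-C8-Br5 at 157° at the saddle point. Its two changing bonds appear as N4-C8 with a bond order of 0.37 at the transition state and C8-Br5 with a bond order of 0.47. And the charge? The substrate has given up charge at the saddle point, and the bromoethane has taken up charge at the transition state.

Take the forming bond. The product has an N4-C8 distance of 1.47 Å in the path's last minimum. The saddle point has N4-C8 at 1.95 Å in the transition structure. The forecast of 1.97 Å for N4-C8 is 0.02 Å longer than the calculated value.

What about the breaking bond? The reactant has C8-Br5 measuring 1.96 Å at the start of the path. The saddle point has C8-Br5 of length 2.57 Å at the saddle point. The forecast of 2.55 Å for C8-Br5 is 0.02 Å shorter than the calculated value. The potential was built to copy ωB97M-V with def2-TZVPD.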